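The forecaster thought of an acyl migration on seeing this reaction: `C[C:1](=O)[N:8](C)[C:5](O)=[CH2:4]>>C[C:1](=O)[CH2:4]/[C:5](O)=[N:8]/C`.

Reading the drawn reactant for myself: N8 carries a methyl group, the acetyl carbon C1 and the enol carbon C5. C5 carries a hydroxyl group and a double bond to the terminal methylene carbon C4. In the drawn product C1 sits on C4, and C5 keeps its hydroxyl group but has a double bond to N8, which still holds its methyl group. So four bonds change: C1-C4 forms, N8-C1 breaks, N8-C5 rises to a double bond, and C5-C4 drops to a single bond. C1 moves from one end of the three-atom chain N8, C5, C4 to the other. At the transition state the reacting atoms C1, N8, C5 and C4 form a ring of four atoms.

The forecaster reasoned that C4 would attack as the nucleophile, pushed by the hydroxyl group on C5 and by the nitrogen lone pair. It expected C1 to pass through a tetrahedral-like arrangement bridging N8 and C4. The forecaster argued that the four-atom core would force poor orbital overlap between the forming and breaking bonds, and it expected that to cost energy despite help from the oxygen and the nitrogen. The forecaster judged reactant and product to be roughly comparable in stability. It concluded that no strong pull would make the transition state very early or very late, and it expected that state near the midpoint of the path. The forecaster expected C1-C4 to stay somewhat longer than N8-C1 at the saddle point, since it thought carbon-nitrogen bonds shorter in general. The forecaster pictured N8-C1 stretched well beyond a normal amide bond and still clearly bonding.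

Now the calculation, with the geometry to begin with. The bond that has to break starts with N8-C1 measuring 1.39 Å at the reactant end of the path. The optimised saddle point has N8-C1 measuring 1.60 Å at the transition state. The forecast of 1.90 Å for N8-C1 was 0.30 Å too long.

Now the forming partner. The finished bond comes out with C1-C4 measuring 1.53 Å at the product end of the path. The saddle point has C1-C4 measuring 2.09 Å at the transition state. The forecast of 2.05 Å for C1-C4 was 0.04 Å too short, which counts as a hit.

Bond orders next, and one note for them: the charges are IAO charges and the bond orders are of Wiberg's kind, in the IAO basis, at B3LYP-D3(BJ)/def2-SVP. The two bonds that form and break carry a bond order of 0.44 for C1-C4 at the transition state and a bond order of 0.71 for N8-C1. Across the rest of the ring stand a bond order of 1.51 for N8-C5 and a bond order of 1.13 for C5-C4.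

Then the electrons: where does the charge sit at the ends of the forming bond? The path starts with C1 with a charge of 0.42 e at the reactant end of the path and C4 with a charge of -0.42 e. The saddle point has C1 with a charge of 0.42 e at the transition state and C4 with a charge of -0.54 e. The third atom on my watch list appears as N8 with a charge of -0.18 e at the reactant end of the path and then N8 with a charge of -0.15 e at the transition state.

How far have the bonds come? C1-C4 has made 45% of its change in bond order. In the same structure, N8-C1 has made 38% of its change in bond order. The two forming and breaking bonds have made 42% of their change in bond order on average. Looking at the step as a whole, the blind forecast that the transition state would be central holds: this is a central transition state.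

That leaves the energy of the step. A note for later: energies are given in electronic energy at ωB97M-V/def2-TZVP//B3LYP-D3(BJ)/def2-SVP in the gas phase, unless something else is named, and a barrier is counted from the minimum at the reactant end of the path. For the overall step the calculation gives a 1.3 kcal/mol reaction energy in electronic energy between the minima at the two ends of the path at ωB97M-V/def2-TZVP//B3LYP-D3(BJ)/def2-SVP in the gas phase. The climb comes out as a 46.5 kcal/mol barrier in electronic energy above the minimum at the reactant end of the path at ωB97M-V/def2-TZVP//B3LYP-D3(BJ)/def2-SVP in the gas phase. The blind forecast of 34.0 kcal/mol for the barrier in electronic energy above the minimum at the reactant end of the path at ωB97M-V/def2-TZVP//B3LYP-D3(BJ)/def2-SVP in the gas phase was 12.5 kcal/mol too low.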